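`O=[S:4]1(=O)[CH2:8][CH:5]=[C:6](C2CC2)[C@H:7]1c1ccccc1`

Which of the bonds C8-S4, C7-S4, C8-C5, C5-C6 and C6-C7 have to change in `O=[S:4]1(=O)[CH2:8][CH:5]=[C:6](C2CC2)[C@H:7]1c1ccccc1>>O=[S:4]=O.c1ccc(/[CH:7]=[C:6](\C2CC2)[CH:5]=[CH2:8])cc1`? The step drawn here, read from left to right, is a cheletropic loss of sulfur dioxide from a 3-sulfolene to a diene.

What leaves the ring, and what holds it there? The reactant is a five-membered cyclic sulfone whose ring runs S4, C8, C5, C6, C7 and back to S4. S4 carries two oxygens and is bonded to two carbons, C8 on one side and C7 on the other. C8-S4 breaks. C7-S4 breaks. S4 departs with both of its oxygens as sulfur dioxide, a neutral molecule with no carbon in it.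

What becomes of the four carbons? In the reactant they form a chain with one double bond, C5-C6. C8-C5 rises to a double bond. C6-C7 rises to a double bond. C5-C6 drops to a single bond. The second product is an open-chain diene, with C8 as its methylene end. No pair of atoms that is unbonded in the reactant is bonded in a product: both new double bonds lie on links already present in the ring.

What sits on these carbons? C8 bears two hydrogens and C5 bears one. C6 bears a cyclopropyl ring and no hydrogen. C7 bears one hydrogen and a phenyl ring, and it is a stereocentre in the reactant. In the diene as drawn, the phenyl ring on C7 and the cyclopropyl ring on C6 are cis across C6-C7, with C5 trans to the phenyl ring.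

One set of geometries, optimised at B3LYP-D3(BJ)/def2-SVP, serves both levels; all energies are electronic energies in the gas phase; by reaction energy is meant the difference between the separate, relaxed molecules of the two sides. This step's reaction energy reads 15.8 kcal/mol at M06-2X/def2-TZVP and 17.6 kcal/mol at ωB97M-V/def2-TZVP, a shift of +1.8 kcal/mol. In this class, with 493 steps counted, shifts run from +0.4 kcal/mol to +1.5 kcal/mol in eight cases of ten, with a median of +0.8 kcal/mol; this step is among those counted and lies over that span. With a further step of this class in hand, the class's rule gives its reaction energy at ωB97M-V/def2-TZVP as the one at M06-2X/def2-TZVP plus 0.8 kcal/mol, give or take 0.7 kcal/mol, that span's farthest reach from its median; the margin tells how well the one level can stand in for the other in this class, not how accurate either is. Applied to this step, the rule turns 15.8 kcal/mol into 16.6 kcal/mol (plus 0.8 kcal/mol); the value computed at ωB97M-V/def2-TZVP is 17.6 kcal/mol; the difference, 1.0 kcal/mol, is outside the margin.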